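The first thought on seeing the structures would go to the open ends of the two molecules. The step as drawn is `FC(F)(F)[C:7]#[N+:5][N-:2]c1ccccc1.Cl[C:6]#[CH:9]>>FC(F)(F)[c:7]1[n:5][n:2](-c2ccccc2)[cH:9][c:6]1Cl`. As drawn, from left to right, this step is a 1,3-dipolar cycloaddition of a nitrile imine to an alkyne. Partner A is `FC(F)(F)[C:7]#[N+:5][N-:2]c1ccccc1`, which bears N2, N5 and C7, and partner B is `[CH:9]#[C:6]Cl`, which bears C6 and C9. Partner A is drawn with a positive charge on N5, a negative charge on N2 and a triple bond between C7 and N5. The trifluoromethyl group stands on C7 and the phenyl ring on N2. Partner B is a terminal alkyne with a triple bond between C6 and C9, the chlorine on C6 and a hydrogen on C9. C7-C6 and N2-C9 are the two bonds that form, and they close a five-membered ring of C7, N5, N2, C9 and C6. In the drawn product, the chlorine-bearing C6 stands beside C7 and the hydrogen-bearing C9 stands beside N2.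

The forecaster reasoned that a nitrile imine should be a reactive partner for an alkyne, with a small frontier-orbital gap between them. It thought the trifluoromethyl group would lower the orbital energies of partner A, and that this would strengthen the interaction between the alkyne and the electrophilic carbon C7. The forecaster expected chlorine to polarise the alkyne so that C9 would carry the larger coefficient in the filled orbital. Joining C7 to the chlorine-bearing carbon should then come at some cost. The forecaster judged that the thin, linear alkyne would still keep the barrier in check, and it inferred a figure for the barrier from these points. The forecaster assumed that C7-C6 would carry the main orbital interaction. C7-C6 should then be the shorter of the two contacts at the transition state, and N2-C9 should be the longer. The forecaster argued that a strongly exothermic ring closure should place the transition state early. Both partners should then stay close to their isolated geometries, with the alkyne only slightly bent and the dipole hardly deformed.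

How high is the climb? Unless something else is named, an energy here is an electronic energy at ωB97M-V/def2-TZVP on geometries from B3LYP-D3(BJ)/def2-SVP in the gas phase and a barrier is counted from the separated molecules. The calculation locates a saddle point between the two sides, with a single imaginary frequency of 355i cm-1. The barrier in electronic energy above the separated molecules in the gas phase, always with the saddle point and the minima on both sides as optimised at B3LYP-D3(BJ)/def2-SVP, comes to 5.9 kcal/mol at B3LYP-D3(BJ)/def2-SVP, 4.1 kcal/mol at B3LYP-D3(BJ)/6-31G(d), 9.2 kcal/mol at M06-2X/6-311+G(d,p), 8.0 kcal/mol at M06-2X/6-31G(d) and 9.9 kcal/mol at ωB97M-V/def2-TZVP. The blind forecast of 9.0 kcal/mol for the barrier in electronic energy above the separated molecules at ωB97M-V/def2-TZVP//B3LYP-D3(BJ)/def2-SVP in the gas phase turned out 0.9 kcal/mol too low, which counts as a hit.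

What does each partner pay on the way up? Split by partner, the 9.6 kcal/mol of electronic energy to distort partner A, the 6.6 kcal/mol of electronic energy to distort partner B and the electronic interaction energy of -10.3 kcal/mol between them add up to the barrier of 5.9 kcal/mol in electronic energy above the separated molecules at B3LYP-D3(BJ)/def2-SVP in the gas phase. The electronic distortion energy of partner B at B3LYP-D3(BJ)/def2-SVP in the gas phase, 6.6 kcal/mol, is smaller than that of partner A, 9.6 kcal/mol. The medium comes next. At B3LYP-D3(BJ)/def2-SVP, in electronic energy, the SMD (solvation model based on density) continuum model of acetonitrile in place of the gas phase moves the barrier, counted from the separated molecules, by 0.4 kcal/mol: the two values count as about the same. At B3LYP-D3(BJ)/def2-SVP, in electronic energy, the SMD (solvation model based on density) continuum model of toluene in place of the gas phase moves the barrier, counted from the separated molecules, by 0.1 kcal/mol: the two values count as about the same. Past the saddle point the path runs on to the closed ring, and the whole step comes to a reaction energy of -118.2 kcal/mol between the separate, relaxed molecules of the two sides, in electronic energy at ωB97M-V/def2-TZVP//B3LYP-D3(BJ)/def2-SVP in the gas phase.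

Now the geometry of the two contacts. The optimised structure has C7-C6 measuring 2.31 Å at the transition state. The forecast of 2.20 Å for C7-C6 turned out 0.11 Å too short, which counts as a hit. On the nitrogen side of the ring, the same structure has N2-C9 measuring 2.49 Å. The forecast of 2.50 Å for N2-C9 turned out 0.01 Å too long, which counts as a hit. The closed ring has C7-C6 measuring 1.42 Å at the product end of the path and N2-C9 measuring 1.37 Å.

Which bonds carry the motion across the saddle point? Of the stretching of the two forming bonds in the imaginary mode, C7-C6 makes up 76%, and of the stretching of the two forming bonds in the imaginary mode, N2-C9 makes up 24%.

How far have the bonds come? By bond order is meant the Wiberg bond order in the IAO basis, by charge the IAO charge, at B3LYP-D3(BJ)/def2-SVP. Of the bonds that form, the structure has C7-C6 with a bond order of 0.22 at the transition state and N2-C9 with a bond order of 0.16. Inside the partners, the computed values are N5-N2 with a bond order of 1.48, C7-N5 with a bond order of 2.04 and C6-C9 with a bond order of 2.60. Where does the charge go? On this question, partner A has given up 0.03 e of charge at the transition state, and partner B has taken up 0.03 e of charge at the transition state. Along the path the bonds change in one stage. The two forming bonds show a synchronicity of 0.84 at the transition state, and at the transition state, C7-C6 and N2-C9 are about equally far along. Progress along the bond orders gives the final measure. C7-C6 has covered 18% of the way to its product bond order at the transition state, and N2-C9 has covered 13% of the way to its product bond order. The two forming bonds have made 15% of their change in bond order on average. The blind forecast that the transition state would be early holds: the saddle point is early.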